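On the left of `COC(=O)O[C:7]1=[C:5](C(=O)OC)[C@H:8]2O[C@@H:2]1[CH:6]=[CH:4]2>>COC(=O)O[c:7]1[c:5](C(=O)OC)[cH:8]o[cH:2]1.[CH:4]#[CH:6]`, a methyl ester sits with its carbonyl carbon directly on C5, and a methyl carbonate is tied through its oxygen to C7, each group one atom away from a bridgehead: C5 is bonded to C8, and C7 to C2. The step drawn here, read from left to right, is a retro-Diels-Alder loss of an alkyne from a 7-oxanorbornadiene to a furan. The starting material is a single bicyclic molecule, a ring of six carbons spanned by one oxygen bridge. Its bridgeheads are C8 and C2, each carrying one hydrogen and each bonded to the bridging oxygen. Besides that oxygen, two carbon bridges run between them. One is the C5-C7 double bond, which holds both substituents. The other is the C6-C4 double bond, whose two carbons carry one hydrogen each and no other group, with C4 attached to C8 and C6 attached to C2.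

Two bonds break: C8-C4 is lost, and C2-C6 is lost. No new bond appears between atoms that were apart on the left. The right side holds two separate molecules. One is acetylene, made up of C4, C6 and their hydrogens, and C6-C4 rises to a triple bond. The other is a furan, a five-membered ring with one oxygen. In it, C8 and C2 flank the ring oxygen, and C5 and C7 fill the other two ring positions. As drawn there, C8-C5 rises to a double bond, C7-C2 rises to a double bond, and C5-C7 drops to a single bond.

All energies are electronic energies in the gas phase; reaction energies are differences between the separate, relaxed molecules of the two sides; the two levels differ in how the energy is computed, not in the structures: the geometries are those of B3LYP-D3(BJ)/def2-SVP. This step's reaction energy is 18.3 kcal/mol at B3LYP-D3(BJ)/def2-SVP and 14.3 kcal/mol at B3LYP-D3(BJ)/def2-TZVP: the reaction energy shifts by -4.0 kcal/mol. In this class, with 242 steps counted, the median shift is -4.5 kcal/mol, with eight of ten between -6.1 kcal/mol and -3.8 kcal/mol; among those counted, this step lies inside that span. As to a further step of the class, take 4.5 kcal/mol off the value at B3LYP-D3(BJ)/def2-SVP, and the result estimates that step's reaction energy at B3LYP-D3(BJ)/def2-TZVP; 1.6 kcal/mol is the margin (how far that span reaches from its median); that margin is on the change of level alone. For this step the rule yields 18.3 kcal/mol less 4.5 kcal/mol, that is 13.8 kcal/mol; the value computed at B3LYP-D3(BJ)/def2-TZVP is 14.3 kcal/mol; the two values lie 0.5 kcal/mol apart, inside the margin.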